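`CC[S:8]([CH2:7][CH3:1])=[N:3]S(=O)(=O)C(F)F`

Sulfur S8 bears two ethyl groups and is drawn with a double bond to N3; N3 bears a sulfonyl group, whose sulfur also carries a difluoromethyl group. One of the two ethyl groups supplies the reacting carbons: C7 is its methylene carbon, bonded to S8, and C1 is its methyl carbon, which holds H1 among three hydrogens. The reaction as drawn is `CC[S:8]([CH2:7][CH3:1])=[N:3]S(=O)(=O)C(F)F>>[CH2:1]=[CH2:7].CC[S:8][NH:3]S(=O)(=O)C(F)F`. The step drawn here, read from left to right, is a syn elimination of a sulfilimine over five centres, the nitrogen taking the beta hydrogen, giving an alkene and a sulfenamide.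

The left side holds one molecule, the sulfilimine, and the right side holds two. One product is ethene, made of C1 and C7, each a methylene end. The other is the sulfenamide, in which S8 bears one ethyl group and a single bond to N3, while N3 bears the former H1 and the sulfonyl group. The new bond on the product side is H1-N3, and the reactant has no hydrogen on N3. Two bonds are gone: H1-C1 and C7-S8. C1-C7 rises to a double bond. The sulfur-nitrogen link is drawn double on the left and single on the right.

The two levels differ in how the energy is computed, not in the structures: the geometries are those of B3LYP-D3(BJ)/def2-SVP; a reaction energy is the difference between the separate, relaxed molecules of the two sides; all energies are electronic energies in the gas phase. This step's reaction energy reads 4.4 kcal/mol at B3LYP-D3(BJ)/def2-SVP and 9.1 kcal/mol at B3LYP-D3(BJ)/def2-TZVP; that is a shift of +4.7 kcal/mol. For this class (95 counted steps), the median shift is +3.6 kcal/mol, with eight of ten between +2.5 kcal/mol and +4.8 kcal/mol; among those counted, this step lies inside that span. As to a further step of the class, the estimate of the reaction energy at B3LYP-D3(BJ)/def2-TZVP is the value at B3LYP-D3(BJ)/def2-SVP plus 3.6 kcal/mol, allowing 1.2 kcal/mol (how far that span reaches from its median); it is the shift's spread that the margin measures: how near either level comes to the true value is another matter. On this step: 4.4 kcal/mol plus 3.6 kcal/mol gives 8.0 kcal/mol; the calculation at B3LYP-D3(BJ)/def2-TZVP has 9.1 kcal/mol; the difference, 1.1 kcal/mol, is inside the margin; the rule aside, 4.7 kcal/mol separates the value at B3LYP-D3(BJ)/def2-SVP from the value at B3LYP-D3(BJ)/def2-TZVP.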